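In `C[N-:1][N+:5]#[C:9]c1ccc(F)cc1.C[C:6]#[CH:7]>>C[n:1]1[n:5][c:9](-c2ccc(F)cc2)[c:6](C)[cH:7]1`, a methyl group sits on N1, a para-fluorophenyl group on C9, a second methyl group on C6 and a hydrogen on C7. The step drawn here, read from left to right, is a 1,3-dipolar cycloaddition of a nitrile imine to an alkyne. The nitrile imine `C[N-:1][N+:5]#[C:9]c1ccc(F)cc1` is a chain of three reacting atoms: N1 carries the formal negative charge, N5 carries the formal positive charge, and a triple bond joins N5 to C9. The alkyne `[CH:7]#[C:6]C` is propyne, with a triple bond between C6, the internal carbon, and C7, the terminal carbon. Two bonds form. C9-C6 joins the aryl-bearing carbon of the nitrile imine to the methyl-bearing carbon of the alkyne, and N1-C7 joins the methylated nitrogen to the terminal carbon. The product `C[c:6]1[cH:7][n:1](C)[n:5][c:9]1-c1ccc(F)cc1` has a new five-membered ring, a pyrazole, made up of N1, N5, C9, C6 and C7, and it carries no formal charges. In this ring the aryl group and the methyl group stand on neighbouring carbons, and the carbon bearing the hydrogen is bonded to the methylated nitrogen. Gas phase, electronic energies, barriers from the separated molecules; the geometries come from B3LYP-D3(BJ)/def2-SVP. 10.9 kcal/mol at M06-2X/def2-TZVP, 9.2 kcal/mol at ωB97M-V/def2-TZVP: this step's barrier moves by -1.7 kcal/mol between the two. That move has a median of -1.5 kcal/mol in its class (112 steps computed alike) and runs from -2.1 kcal/mol to -1.1 kcal/mol in eight of ten: this step lies inside that span. For a next step of this class computed alike, add the class's median to its barrier at M06-2X/def2-TZVP and allow 0.6 kcal/mol either way for the barrier at ωB97M-V/def2-TZVP: of the steps counted, eight of ten or more bear that out. Left as it stands, this step's 10.9 kcal/mol at M06-2X/def2-TZVP lies 1.7 kcal/mol from its barrier at ωB97M-V/def2-TZVP; with the median added the sum reads 9.4 kcal/mol and misses by 0.2 kcal/mol: within the allowance. This step is itself among the 112 steps counted.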